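In `CCOC(=O)[C@@:9]1(C)[CH2:5][CH:3]=[N:6]1>>CCOC(=O)/[C:9](C)=[N:6]\[CH:3]=[CH2:5]`, the one bond that has to break is C5-C9, and no new pair of atoms gets joined. The starting material is a ring of four atoms, three carbons and one nitrogen, with a carbon-nitrogen double bond inside it. Going round from the nitrogen, N6 is double-bonded to C3, which carries one hydrogen. C3 is joined to C5, C5 is joined to C9, and C9 is bonded back to N6. N6 carries no group of its own. The two ends of the bond that has to go are easy to tell apart: C5 is a plain methylene with two hydrogens, while C9 carries no hydrogen at all. C9 holds a methyl group and an ethyl ester group, with the ester carbonyl carbon attached directly to it, and it is the one stereocentre in the molecule. The ring opens as C5-C9 breaks. In the open chain that results, C5-C3 rises to a double bond with C5 as a methylene end, N6-C9 rises to a double bond with C9 no longer a stereocentre, and C3-N6 drops to a single bond linking the two double bonds.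

Of this reaction's class 46 reactions are computed by us and summarised on a card (the numbers of one class's reactions, counted together); each is, as drawn, a four-electron ring opening of a 1-azetine; without exception they start from a 1-azetine with a methoxy or phenyl group at position 2 and a group at position 4, or a 4-methyl-1-azetine with a second group at position 4; for each the path counted is the one that forms the new carbon-nitrogen double bond in the (Z) form. The setting: electronic energy, ωB97M-V/def2-TZVP//B3LYP-D3(BJ)/def2-SVP, the gas phase; a barrier is measured from the minimum at the reactant end of the path. The card's median barrier is 37.6 kcal/mol, and eight of ten of its barriers lie between 35.7 kcal/mol and 41.6 kcal/mol. The card checks itself: one member is left out and estimated by the median of the rest, and so each in turn; the mean miss is 1.8 kcal/mol, and for 65% of the members the estimate comes within two kcal/mol. Without this reaction in the count the card's median, its estimate, is 37.7 kcal/mol. The barrier that the calculation finds for this reaction is 32.5 kcal/mol. Of the card's barriers eight in ten fill a range, and this one lies under its lower end. The estimate stands 5.2 kcal/mol too high, which is larger than the 1.8 kcal/mol that the card errs by on the mean. At the saddle point, the card has C5-C9 between 2.15 Å and 2.19 Å in eight of ten reactions and estimates 2.17 Å; calculated: 2.14 Å.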